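`C=CC[N+:7](=[CH2:9])[O-:2].c1ccc([C:3]#[CH:8])nc1`

Two new bonds have to be made, C9-C3 and O2-C8. In `C=CC[N+:7](=[CH2:9])[O-:2]` the atoms C9, N7 and O2 stand in a row, with a formal positive charge on N7 and a formal negative one on O2. In `c1ccc([C:3]#[CH:8])nc1` the triple bond joins C3, which bears the pyridyl ring, to the terminal C8. The product `C=CC[N:7]1[CH2:9][C:3](c2ccccn2)=[CH:8][O:2]1` holds all five atoms in one ring. C9-N7 drops to a single bond, and C3-C8 is drawn double where it was triple. At the transition state the reacting atoms form a ring of five atoms.

How high is the saddle point of this ring closure? The question has no answer until a convention is fixed. In what follows, energies are given in electronic energy at ωB97M-V/def2-TZVP//B3LYP-D3(BJ)/def2-SVP in the gas phase, unless something else is named, and a barrier is counted from the separated molecules.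

On that convention the ring closure has a barrier of 10.0 kcal/mol in electronic energy above the separated molecules at ωB97M-V/def2-TZVP//B3LYP-D3(BJ)/def2-SVP in the gas phase.

From where else can the count begin? The two partners form a complex on their way to the saddle point, and this complex is a starting point of its own. For the same saddle point the calculation finds a barrier of 17.4 kcal/mol in electronic energy above the complex of the two partners at ωB97M-V/def2-TZVP//B3LYP-D3(BJ)/def2-SVP in the gas phase.

How far apart do the two zeros lie at the level of the geometries themselves? There, counted from the complex of the two partners the barrier in electronic energy at B3LYP-D3(BJ)/def2-SVP in the gas phase is 10.2 kcal/mol higher than counted from the separated molecules. The depth of the complex is no sharp number here: in a double-zeta basis close partners borrow each other's basis functions, and that lowers both the complex and the transition state by a few kcal/mol against the separated molecules.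

What do other levels make of the same geometries? Set side by side, the barrier in electronic energy above the separated molecules in the gas phase, always with the saddle point and the minima on both sides as optimised at B3LYP-D3(BJ)/def2-SVP, comes to 4.8 kcal/mol at B3LYP-D3(BJ)/def2-SVP, 12.0 kcal/mol at B3LYP/6-31G(d), 11.1 kcal/mol at M06-2X/def2-TZVP, 12.2 kcal/mol at ωB97X-D/def2-TZVP and 10.0 kcal/mol at ωB97M-V/def2-TZVP.

What is each shift against the geometry's own level? For one of them, in electronic energy in the gas phase, the change from B3LYP-D3(BJ)/def2-SVP to B3LYP/6-31G(d)//B3LYP-D3(BJ)/def2-SVP raises the barrier, counted from the separated molecules, by 7.2 kcal/mol. For another functional, in electronic energy in the gas phase, the change from B3LYP-D3(BJ)/def2-SVP to M06-2X/def2-TZVP//B3LYP-D3(BJ)/def2-SVP raises the barrier, counted from the separated molecules, by 6.3 kcal/mol. For a third, in electronic energy in the gas phase, the change from B3LYP-D3(BJ)/def2-SVP to ωB97X-D/def2-TZVP//B3LYP-D3(BJ)/def2-SVP raises the barrier, counted from the separated molecules, by 7.4 kcal/mol.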